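`[H]/N=[C:7]1\[CH2:5]/[C:8](=N/C)[CH:2]1C`

The ring carbons C7 and C8 each carry an imine nitrogen, and the two carbons that link them, C5 and C2, carry only hydrogens and one methyl group: `[H]/N=[C:7]1\[CH2:5]/[C:8](=N/C)[CH:2]1C>>C[CH:2]=[C:7]=N.CN=[C:8]=[CH2:5]`. The bonds that change in this step: two carbon-carbon bonds break and two carbon-carbon single bonds become double bonds; the members of its class, steps that start from one molecule, drawn from two public data sets and recomputed here, share this pattern. Membership goes by the changing bonds and by which of them share an atom, not by what else the molecule bears; the largest member has 10 non-hydrogen atoms. The reactant is a single molecule, a four-membered carbon ring with its two imine carbons across the ring from each other. On C7 the imine nitrogen bears a hydrogen; on C8 it bears a methyl group. C5 is a plain methylene bonded to C7 and C8. C2 is also bonded to C7 and C8, and it holds one hydrogen and the methyl group of the ring. The bonds that break are C5-C7 and C8-C2, and these two share no atom, so the ring opens into two units of two ring carbons each. C5-C8 rises to a double bond, and C2-C7 rises to a double bond. Two ketenimines leave the step, each with a new carbon-carbon double bond ending at a carbon that is also doubly bonded to nitrogen. In one, C7 bears the hydrogen-carrying nitrogen and C2 bears a methyl group and a hydrogen; in the other, C8 bears the methylated nitrogen and C5 is a terminal methylene. Barriers from the minimum at the reactant end of the path, in electronic energy, in the gas phase, on geometries optimised at B3LYP-D3(BJ)/def2-SVP. From M06-2X/def2-TZVP to ωB97M-V/def2-TZVP this step's barrier goes from 67.2 kcal/mol to 70.8 kcal/mol: by +3.6 kcal/mol. In its class, 67 steps computed alike, the same change comes to +2.1 kcal/mol in the median and to between -0.6 kcal/mol and +3.0 kcal/mol in eight of ten: this step lies over the upper end of that span. The class's median move, +2.1 kcal/mol, is smaller than the allowance, so it is the allowance that counts; for a next step computed alike expect the barrier at ωB97M-V/def2-TZVP within 2.7 kcal/mol of its barrier at M06-2X/def2-TZVP plus the class's median: eight of ten or more of the counted steps lay inside. On this step itself the barrier at M06-2X/def2-TZVP lies 3.6 kcal/mol from the one at ωB97M-V/def2-TZVP; the median added brings it to 69.3 kcal/mol, 1.5 kcal/mol away: within the allowance; that allowance is the span's longer side from the median: a step can lie beyond the end nearer the median and within the allowance. This step is itself among the 67 steps counted.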